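`CO/[CH:3]=[CH:7]/[CH:6]=[CH2:9].C[N:2]=[O:1]`

Six atoms make up the ring in which the bonds change: C3, C7, C6 and C9 of the diene and N2 and O1 of its partner, and the transition state that closes this ring is the exo one. The diene is `C=C/C=C/OC`, labelled `CO/[CH:3]=[CH:7]/[CH:6]=[CH2:9]`. Its four-carbon chain runs C3, C7, C6, C9, with one carbon-carbon double bond at each end of the chain. C3 carries a methoxy group and one hydrogen, C7 and C6 carry one hydrogen each, and C9 is a methylene end with no substituent. The partner is nitrosomethane, `CN=O`, labelled `C[N:2]=[O:1]`. A methyl group sits on N2, which is doubly bonded to O1, and O1 carries nothing else. The whole change is written `CO/[CH:3]=[CH:7]/[CH:6]=[CH2:9].C[N:2]=[O:1]>>CO[C@@H:3]1[CH:7]=[CH:6][CH2:9][O:1][N:2]1C`. Two bonds form, C3-N2 and C9-O1, and these join the methoxy-bearing end of the diene to the nitrogen and the methylene end to the oxygen. In the same step, C7-C6 rises to a double bond, while C3-C7, C6-C9 and N2-O1 each drop to a single bond. The product is `CO[C@@H]1C=CCON1C`, labelled `CO[C@@H:3]1[CH:7]=[CH:6][CH2:9][O:1][N:2]1C`, a single six-membered ring in which O1 and N2 are neighbours. Its one carbon-carbon double bond lies between the two carbons that formed the middle of the diene, on the side of the ring opposite the nitrogen and the oxygen. The methoxy group remains on C3, which is now a ring carbon bonded to N2 and drawn with a defined configuration. The methyl group remains on N2, which is bonded to C3, O1 and that methyl carbon. The methoxy and methyl groups therefore stand on adjacent ring atoms. C9 is a ring methylene group between C6 and O1.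

54 reactions that we have computed ourselves make up a card of this reaction's class: each, as drawn, a hetero-Diels-Alder reaction of a diene with a heterodienophile, each with a path that joins its two ends; all of them are computed here along the path that takes the exo approach, form pairings other than those of a cyclopentadiene, a furan, butadiene or a 1-substituted open-chain diene with an aliphatic aldehyde, and have 7 to 10 non-hydrogen atoms in all. The level is ωB97M-V/def2-TZVP//B3LYP-D3(BJ)/def2-SVP in the gas phase, the energies are electronic, and a barrier counts from the separated molecules. From 19.9 kcal/mol to 29.4 kcal/mol run the middle eight tenths of the card's barriers; the median of all is 22.3 kcal/mol. As an estimate for a member left out, the median of the others has a mean absolute error of 2.8 kcal/mol; for 52% of the members it lies within two kcal/mol. This reaction's own estimate, made without it, is 22.3 kcal/mol. Calculated, the barrier is 21.3 kcal/mol. Against the card's middle eight tenths this barrier lies inside the span. The estimate came out 1.0 kcal/mol too high, a miss smaller than the card's mean error of 2.8 kcal/mol. At the saddle point, C3-N2 measures 1.74 Å to 2.08 Å in eight of ten of the card's reactions, 1.95 Å by the card's estimate and 1.99 Å in the calculation; C9-O1 measures 2.00 Å to 2.30 Å in eight of ten of the card's reactions, 2.19 Å by the card's estimate and 2.08 Å in the calculation. As judged by how far its bonds have changed, the saddle point is central.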